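We write the step on the board and read it from left to right: `[CH:4]#[N+:2][CH2-:9].C[C:8]#[C:1]C1OCCO1>>C[C:8]1=[C:1](C2OCCO2)[CH2:9][N:2]=[CH:4]1`. On the left stand two partners. In one, C4 carries a single hydrogen and is joined by a triple bond to N2, which bears the formal positive charge. Next to N2 sits C9, a methylene end with the formal negative charge. In the other, C8 and C1 share a triple bond. A methyl group sits on C8. C1 carries a ring, attached through the carbon that stands between two oxygens. That substituent ring has five members.

Two bonds form, C4-C8 and C9-C1. The bond C4-C8 ends on the carbon with the methyl group, and C9-C1 ends on the carbon with the ring. On the right, the atoms C8, C1, C9, N2 and C4 make up a new ring, and C8-C1 and N2-C4 stand as double bonds. The new ring is five-membered. On the right, C4 still has its hydrogen and C9 its two hydrogens.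

The step drawn here, read from left to right, is a 1,3-dipolar cycloaddition of a nitrile ylide to an alkyne.

Now we turn to the path, and we need two conventions for what comes. Unless something else is named, an energy here is an electronic energy at B3LYP-D3(BJ)/def2-SVP in the gas phase, and a barrier is counted from the complex of the two partners. Bond orders are Wiberg bond orders in the IAO basis.

Let us look at C4 and C8, and at C9 and C1. At 26% of the stretch of the path in which the bonds change the electronic energy at B3LYP-D3(BJ)/def2-SVP in the gas phase is 13.3 kcal/mol above the complex of the two partners, with C4-C8 at 2.49 Å (bond order 0.20), C9-C1 at 2.44 Å (0.19).

Where does the transition state lie? The transition state comes at 27% of the stretch of the path in which the bonds change. The two forming bonds have made 20% of their change in bond order at the transition state, on average: by that measure (under 40% early, over 60% late) it is early; where it lies on the way, in per cent of the stretch, is another measure.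

How high does that saddle point stand? The calculation finds a barrier in electronic energy above the complex of the two partners at B3LYP-D3(BJ)/def2-SVP in the gas phase that comes to 13.4 kcal/mol. Beside it stands a barrier in electronic energy above the complex of the two partners at ωB97M-V/def2-TZVP//B3LYP-D3(BJ)/def2-SVP in the gas phase that comes to 13.7 kcal/mol.

Which of C9-C1 and C4-C8 has come further at that point? At the transition state, C9-C1 and C4-C8 are about equally far along.

And along the path, do these two bonds change together, or one after the other? Along the path C9-C1 and C4-C8 change together. C9-C1 reaches half of its change at 49% of the stretch of the path in which the bonds change. C4-C8 reaches half of its change at 53% of that stretch. Along the path the bonds change in one stage.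

Now back to C4-C8 and C9-C1. At 99% of the stretch of the path in which the bonds change the electronic energy at B3LYP-D3(BJ)/def2-SVP in the gas phase is 66.1 kcal/mol below the complex of the two partners, with C4-C8 at 1.59 Å (bond order 1.01), C9-C1 at 1.61 Å (0.96). At 99% of that stretch the path is not yet at its end: the energy there lies 19.4 kcal/mol above the minimum at the product end of the path. The calculation gives a -85.5 kcal/mol reaction energy in electronic energy between the minima at the two ends of the path at B3LYP-D3(BJ)/def2-SVP in the gas phase.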